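The structures as drawn, `FC(F)[C:2]#[N+:5][S-:8].COC(=O)[C:9](SC)=[CH2:4]>>COC(=O)[C@:9]1(SC)[C:2](C(F)F)=[N:5][S:8][CH2:4]1`, place a difluoromethyl group on C2 of the nitrile sulfide, and on C9 of the alkene they place a methyl ester group and a methylsulfanyl group side by side. As drawn, from left to right, this step is a 1,3-dipolar cycloaddition of a nitrile sulfide to an alkene. In `FC(F)[C:2]#[N+:5][S-:8]` the three atoms C2, N5 and S8 make up an unbranched chain: C2 is triply bonded to N5, N5 bears the formal positive charge, and S8, the terminal atom, bears the formal negative charge. The carbon of the difluoromethyl group carries two fluorine atoms and one hydrogen, and this group is the single substituent on the chain. In `COC(=O)[C:9](SC)=[CH2:4]` the reacting unit is the C9-C4 double bond. C4 is a methylene end carrying two hydrogens; C9 is joined to the carbonyl carbon of the ester group and to the sulfur of the methylsulfanyl group, whose other substituent is a methyl group. Two bonds form in this step, one at each end of the chain. The new bond C2-C9 joins the carbon bearing the difluoromethyl group to the alkene carbon bearing the ester and methylsulfanyl groups, and the new bond S8-C4 joins the terminal sulfur to the methylene end. In the same step C2-N5 drops to a double bond and C9-C4 drops to a single bond. The product `COC(=O)[C@:9]1(SC)[C:2](C(F)F)=[N:5][S:8][CH2:4]1` carries no formal charge and has a new five-membered ring of C2, N5, S8, C4 and C9; C9 is now a stereocentre holding the ester and methylsulfanyl groups beside its two ring bonds, and C4 is a ring methylene bonded to S8. Counted from the complex of the two partners: electronic energies, gas phase, geometries from B3LYP-D3(BJ)/def2-SVP throughout. A complex of the two molecules lies 13.0 kcal/mol below them at B3LYP-D3(BJ)/def2-SVP, and the saddle point 4.0 kcal/mol below them: counted from the separated molecules the barrier would be negative, so the barriers here count from the complex. The depth of the complex is no sharp number here: in a double-zeta basis close partners borrow each other's basis functions, and that lowers both the complex and the transition state by a few kcal/mol against the separated molecules. Between B3LYP-D3(BJ)/def2-SVP and B3LYP-D3(BJ)/def2-TZVP this step's barrier moves by +0.8 kcal/mol: from 9.0 kcal/mol to 9.8 kcal/mol. For that change the class's median is +0.7 kcal/mol over 667 steps computed alike; eight of ten lie between +0.1 kcal/mol and +1.1 kcal/mol; this step lies inside that span. In eight of ten or more of these steps the class's median, added to the barrier at B3LYP-D3(BJ)/def2-SVP, gave the barrier at B3LYP-D3(BJ)/def2-TZVP to within 0.6 kcal/mol: on a next step of the class computed alike allow for that much. For this step the sum is 9.7 kcal/mol and the barrier at B3LYP-D3(BJ)/def2-TZVP 9.8 kcal/mol: 0.1 kcal/mol apart, within the allowance; with nothing added the two barriers lie 0.8 kcal/mol apart; this step is itself among the 667 steps counted.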